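`[H]/[N:8]=[C:6](/N)[C:3](=O)[NH:9]N`

The ring of atoms in which the bonds change has four members at the saddle point, N8, C6, C3 and N9, in this reaction: `[H]/[N:8]=[C:6](/N)[C:3](=O)[NH:9]N>>N[C:6]([NH:8][NH:9]N)=[C:3]=O`. The steps of one class all share one pattern of changing bonds between the same elements; in this step a nitrogen-nitrogen bond forms, a carbon-nitrogen bond breaks, a carbon-carbon single bond becomes a double bond and a carbon-nitrogen double bond becomes a single bond; the members are steps that start from one molecule, taken from a public data set and computed anew. The class takes in which changing bonds share an atom and leaves out all else in a structure; in size the members go up to 9 non-hydrogen atoms.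

The reactant is a small open-chain molecule, a hydrazide whose carbonyl carbon C3 is joined to C6, the carbon of an amidine unit. C6 carries an amino group and a double bond to N8, and N8 bears one hydrogen. C3 carries the carbonyl oxygen and a single bond to N9. N9 is the inner nitrogen of the hydrazide and bears one hydrogen and a terminal amino group. N8 and N9 stand on the neighbouring carbons C6 and C3, and no bond joins them in the reactant. In the step the N9-C3 bond breaks and the new N9-N8 bond forms. C3-C6 rises to a double bond, and C6-N8 drops to a single bond. The product is a ketene: C3 now bears the oxygen and C6 and has no nitrogen on it. C6 bears the amino group and N8, the start of a new open chain of three nitrogens that runs through N9 to the terminal amino nitrogen.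

The two barriers told here count from the minimum at the reactant end of the path; in this class one molecule passes through the saddle point; all at B3LYP-D3(BJ)/def2-SVP in the gas phase, the geometries and harmonic frequencies too. Vibrations keep half a quantum each even at absolute zero: the zero-point energy; its change on the way to the saddle point goes into the barrier. This step's barrier: 89.1 kcal/mol in electronic energy, 87.8 kcal/mol with zero-point energy; the correction is -1.3 kcal/mol. 56 steps counted for the class: a median correction of -2.1 kcal/mol, four in five between -2.8 kcal/mol and -1.5 kcal/mol; this step's correction lies over that range. The rule to carry over: electronic barrier less 2.1 kcal/mol gives the barrier with zero-point energy, within 0.7 kcal/mol for at least four in five counted steps. Tried on this step: 89.1 kcal/mol with 2.1 kcal/mol taken off comes to 87.0 kcal/mol; the calculation gives 87.8 kcal/mol: 0.8 kcal/mol off, outside the margin.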